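Which groups stand on the reacting atoms of `O=[c:5]1[o:6][n:4][c:7](-[c:3]2ccc(-c3cccc(F)c3)cc2)[o:2]1`? The five-membered ring holds C5, O6, N4, C7 and O2. C5 carries an exocyclic oxygen and stands between two ring oxygens, O6 and O2. N4 is bound to O6 and to C7. C7 carries the aryl carbon C3, whose ring bears a second ring para to it, and that second ring has fluorine meta to the link. The whole change as drawn is `O=[c:5]1[o:6][n:4][c:7](-[c:3]2ccc(-c3cccc(F)c3)cc2)[o:2]1>>O=[C:5]=[O:6].Fc1cccc(-c2cc[c:3]([N:4]=[C:7]=[O:2])cc2)c1`.

As drawn, from left to right, this step is a loss of carbon dioxide from a dioxazolone to an isocyanate (the Lossen type).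

Which bonds change? As drawn, C3-C7, N4-O6 and C5-O2 break and C3-N4 forms. O6-C5 rises to a double bond, and C7-O2 rises to a double bond as well.

What would one expect from these structures? The forecaster pictured one concerted motion through all of these changes. It reasoned that the aryl group would be a good migrating group. It expected the fluorine on the far ring to slow the migration slightly. It judged N4-O6 and C5-O2 to be weak bonds that should lower the cost of the first motions, but it was mistaken about C5-O2, an acyl C-O bond that is not inherently weak. The forecaster argued that stretching two ring bonds while breaking C3-C7 and forming C3-N4 should still set the height of the barrier. The forecaster reasoned that carbon dioxide and the aryl isocyanate would be very stable products. It expected the gain in bond strength to make the reaction energy strongly negative.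

How high is the barrier? Unless something else is named, an energy here is an electronic energy at ωB97M-V/def2-TZVP on geometries from B3LYP-D3(BJ)/def2-SVP in the gas phase, and a barrier is counted from the reactant at its lowest located minimum. The calculation finds a 45.1 kcal/mol barrier in electronic energy above the reactant at its lowest located minimum at ωB97M-V/def2-TZVP//B3LYP-D3(BJ)/def2-SVP in the gas phase. On the height of this climb, the blind forecast of 32.0 kcal/mol for the barrier in electronic energy above the reactant at its lowest located minimum at ωB97M-V/def2-TZVP//B3LYP-D3(BJ)/def2-SVP in the gas phase came out 13.1 kcal/mol too low.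

What do the other kinds of energy make of the same saddle point? Zero-point energy is the vibrational energy that a molecule keeps even in its lowest quantum state. With that term included, the saddle point stands at a 41.8 kcal/mol barrier in electronic energy with zero-point energy above the reactant at its lowest located minimum at ωB97M-V/def2-TZVP//B3LYP-D3(BJ)/def2-SVP in the gas phase. Enthalpy comes next, with a 42.6 kcal/mol barrier in enthalpy above the reactant at its lowest located minimum at ωB97M-V/def2-TZVP//B3LYP-D3(BJ)/def2-SVP in the gas phase. Free energy then appears as a 40.3 kcal/mol barrier in free energy (harmonic, 1 atm) above the reactant at its lowest located minimum at ωB97M-V/def2-TZVP//B3LYP-D3(BJ)/def2-SVP in the gas phase. Treating the low modes after Grimme gives a 40.9 kcal/mol barrier in free energy (low modes after Grimme, 1 atm) above the reactant at its lowest located minimum at ωB97M-V/def2-TZVP//B3LYP-D3(BJ)/def2-SVP in the gas phase. Moving to the other standard state, the calculation has a 40.9 kcal/mol barrier in free energy (low modes after Grimme, 1 M) above the reactant at its lowest located minimum at ωB97M-V/def2-TZVP//B3LYP-D3(BJ)/def2-SVP in the gas phase.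

What do other levels make of the same structures? Keeping the structures of the saddle point and of the minima on both sides as B3LYP-D3(BJ)/def2-SVP gave them, the barrier in electronic energy above the reactant at its lowest located minimum in the gas phase is 42.1 kcal/mol at B3LYP-D3(BJ)/def2-SVP, 41.3 kcal/mol at B3LYP/6-31G(d), 46.7 kcal/mol at PBE0-D3(BJ)/def2-TZVP, 43.1 kcal/mol at ωB97X-D/6-311+G(d,p) and 45.1 kcal/mol at ωB97M-V/def2-TZVP. Two of these can be set against the level of the geometries. In electronic energy in the gas phase, the change from B3LYP-D3(BJ)/def2-SVP to B3LYP/6-31G(d)//B3LYP-D3(BJ)/def2-SVP moves the barrier, counted from the reactant at its lowest located minimum, by 0.8 kcal/mol, which counts as about the same. In electronic energy in the gas phase, the change from B3LYP-D3(BJ)/def2-SVP to PBE0-D3(BJ)/def2-TZVP//B3LYP-D3(BJ)/def2-SVP raises the barrier, counted from the reactant at its lowest located minimum, by 4.6 kcal/mol.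

Where does the step lead? The path ends with a reaction energy in electronic energy between the minima at the two ends of the path at ωB97M-V/def2-TZVP//B3LYP-D3(BJ)/def2-SVP in the gas phase that comes to -40.7 kcal/mol. The geometry's own level shows a reaction energy in electronic energy between the minima at the two ends of the path at B3LYP-D3(BJ)/def2-SVP in the gas phase that comes to -45.7 kcal/mol. The separated products show a reaction energy in electronic energy between the separate, relaxed molecules of the two sides at ωB97M-V/def2-TZVP//B3LYP-D3(BJ)/def2-SVP in the gas phase that comes to -37.8 kcal/mol. The blind forecast of -64.0 kcal/mol for the reaction energy in electronic energy between the separate, relaxed molecules of the two sides at ωB97M-V/def2-TZVP//B3LYP-D3(BJ)/def2-SVP in the gas phase came out 26.2 kcal/mol too low.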